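Given `CC(=O)OC[S@:6]([CH2:4][CH:8]=[CH2:3])=[N:7]C(C)=O>>CC(=O)OC[S:6][N:7](C(C)=O)[CH2:3][CH:8]=[CH2:4]`, by what path does the allyl group pass from sulfur to nitrogen, and how high is the barrier? In the reactant, S6 carries an acetoxymethyl group and the allyl chain, which is attached through C4, with C8 next to it and C3 at the terminal end. N7 is double-bonded to S6 and carries an acetyl group. In the product, N7 carries C3, the acetyl group and S6, and S6 keeps the acetoxymethyl group. The drawing requires that C3-N7 forms and C4-S6 breaks, while C8-C4 rises to a double bond and C3-C8 and S6-N7 drop to single bonds.

As drawn, from left to right, this step is a [2,3] rearrangement of an allyl sulfilimine to an N-allyl sulfenamide.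

The forecaster pictured a cyclic array of N7, S6, C4, C8 and C3 and reasoned that no intermediate would be needed, so the path should run in a single stage. The acetyl group on N7 should make nitrogen a weaker nucleophile, and that should raise the barrier. The forecaster reasoned that C4-S6 would be long and weak, so it expected that bond to stretch before C3-N7 had developed much. The forecaster thought that the release of energy would place the transition state somewhat before the midpoint; it reasoned that reorganisation of the allyl fragment in the cyclic geometry would bring it back to central.

What follows is electronic energy at B3LYP-D3(BJ)/def2-SVP in the gas phase wherever nothing else is named, with each barrier counted from the minimum at the reactant end of the path. Throughout, the charges are IAO charges and the bond orders are of Wiberg's kind, in the IAO basis.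

How many stages does the path have? The blind forecast that the path would run in one stage holds: the path has a single stage.

The two bonds to watch are C3-N7 and C4-S6: 2% into the stretch of the path in which the bonds change, the electronic energy at B3LYP-D3(BJ)/def2-SVP in the gas phase stands at 5.2 kcal/mol above the minimum at the reactant end of the path; C3-N7 is 2.92 Å long (bond order 0.03), C4-S6 is 1.91 Å long (0.83).

Where does the transition state lie? The transition state lies at 49% of the stretch of the path in which the bonds change. For C3-N7 and C4-S6 there, 49% into the stretch of the path in which the bonds change, the electronic energy at B3LYP-D3(BJ)/def2-SVP in the gas phase stands at 11.4 kcal/mol above the minimum at the reactant end of the path; C3-N7 is 2.37 Å long (bond order 0.23), C4-S6 is 2.33 Å long (0.47).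

How high is the barrier? The calculation gives a 21.2 kcal/mol barrier in electronic energy above the minimum at the reactant end of the path at ωB97M-V/def2-TZVP//B3LYP-D3(BJ)/def2-SVP in the gas phase. The path's own energies give an 11.4 kcal/mol barrier in electronic energy above the minimum at the reactant end of the path at B3LYP-D3(BJ)/def2-SVP in the gas phase. The blind forecast of 21.0 kcal/mol for the barrier in electronic energy above the minimum at the reactant end of the path at B3LYP-D3(BJ)/def2-SVP in the gas phase came out 9.6 kcal/mol too high.

Do C3-N7 and C4-S6 change together or one after the other? The blind forecast that C4-S6 would change before C3-N7 along the path holds: along the path C4-S6 changes before C3-N7. C4-S6 is half changed at 50% of the stretch of the path in which the bonds change, and C3-N7 is half changed at 69% of that stretch.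

On the position of the transition state, the blind forecast that the transition state would be central does not hold: the two forming and breaking bonds have made 36% of their change in bond order at the transition state, on average: by that measure (under 40% early, over 60% late) it is early; where it lies on the way, in per cent of the stretch, is another measure.

At 49% of the stretch of the path in which the bonds change the path is not yet at its end: the energy there lies 44.2 kcal/mol above the minimum at the product end of the path. The step has a reaction energy in electronic energy between the minima at the two ends of the path at B3LYP-D3(BJ)/def2-SVP in the gas phase that comes to -32.8 kcal/mol. Oxidised sulfur needs a larger basis than def2-SVP. B3LYP-D3(BJ)/def2-SVP puts this step's reaction energy too low: on the same geometries ωB97M-V/def2-TZVP gives -26.0 kcal/mol.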